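`C[C:9](=[CH2:7])[C:4](F)=[CH2:1].FC(F)[CH:5]=[O:8]`

One group changes: the difluoromethyl group on C5 of the aldehyde gives way to an acetoxymethyl group, and the diene stays as it is. The reaction with the difluoromethyl group is drawn as `C[C:9](=[CH2:7])[C:4](F)=[CH2:1].FC(F)[CH:5]=[O:8]>>C[C:9]1=[C:4](F)[CH2:1][C@H:5](C(F)F)[O:8][CH2:7]1`, and the other aldehyde is `CC(=O)OC[CH:5]=[O:8]`. C5 is the carbonyl carbon, and C1-C5 forms there. At the carbonyl oxygen, C7-O8 forms and closes a six-membered ring. The varied group therefore sits directly on an atom that gains a bond.

That leaves plain questions for anyone planning this pair. How high is each barrier? Which new bond has come further at each transition state? What charge sits on C5? Where does each reaction end?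

Unless the sentence names something else, read every energy as electronic energy at ωB97M-V/def2-TZVP on geometries from B3LYP-D3(BJ)/def2-SVP in the gas phase and every barrier as measured from the separated molecules. On the first question, going from the difluoromethyl member to the acetoxymethyl member raises the barrier in electronic energy above the separated molecules at ωB97M-V/def2-TZVP//B3LYP-D3(BJ)/def2-SVP in the gas phase by 4.0 kcal/mol, from 19.0 kcal/mol to 23.0 kcal/mol.

Now the two transition states. The difluoromethyl member passes through an endo transition state, with the reacting atoms in a ring of six atoms. The acetoxymethyl member passes through an endo transition state, also with a ring of six atoms. By bond order is meant the Wiberg bond order in the IAO basis, by charge the IAO charge, at B3LYP-D3(BJ)/def2-SVP.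

The group stands on C5. The bond to look at next is C1-C5, beside its partner C7-O8. In the calculation, at the transition state of the difluoromethyl member, C7-O8 is less advanced than C1-C5, and C1-C5 is further along than C7-O8 at the transition state of the acetoxymethyl member.

Then the carbon that carries the group. Here the charge on C5 at the transition state of the difluoromethyl member, 0.14 e, is more negative than that at the transition state of the acetoxymethyl member, 0.17 e. Across the remaining measures of the two structures, the two members are about the same in the mean share of their change in bond order that the two forming bonds have made, the charge on C1, the charge on C7, the charge on O8 and the synchronicity, all at the transition state.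

Now the end of the path. In both products C4-C9 rises to a double bond, C1-C4 drops to a single bond, and C9-C7 drops to a single bond. C5-O8 drops to a single bond as well. Comparing the two ends, the reaction energy in electronic energy between the separate, relaxed molecules of the two sides at ωB97M-V/def2-TZVP//B3LYP-D3(BJ)/def2-SVP in the gas phase for the acetoxymethyl member, -27.7 kcal/mol, is higher than that for the difluoromethyl member, -34.1 kcal/mol.

One further pair of barrier values remains for the reader to set beside the first: the barrier in electronic energy above the separated molecules at B3LYP-D3(BJ)/def2-SVP in the gas phase for the acetoxymethyl member, 15.9 kcal/mol, is higher than that for the difluoromethyl member, 12.7 kcal/mol.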